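Exam question: for the step `C/C(C(F)F)=[C:5]1/[CH2:6][C:8](=O)[O:9]1>>CC(C(F)F)=[C:5]=[O:9].O=[C:8]=[CH2:6]`, where does the transition state lie on the path, and in what order do the breaking bonds change?

The reactant holds a four-membered ring. Its atoms run C5, C6, C8, O9 and back to C5. C5 carries a double bond to an alkene carbon outside the ring, and this alkene carbon bears a methyl group and a difluoromethyl group. The two fluorine atoms stand on a carbon two bonds away from C5. C6 is a methylene group with two hydrogens and no other substituent. C8 carries the carbonyl oxygen, and O9, the only heteroatom of the ring, links C8 to C5.

Two bonds of this ring break, C6-C5 and C8-O9. These two bonds join the atoms that end up in `CC(=[C:5]=[O:9])C(F)F` to those that end up in `[CH2:6]=[C:8]=O`. C5 and O9 stay bonded, and O9-C5 rises to a double bond in `CC(=[C:5]=[O:9])C(F)F`. C6 and C8 stay bonded too, and C6-C8 rises to a double bond in `[CH2:6]=[C:8]=O`. The carbonyl oxygen stays on C8, and the alkene carbon stays on C5. No new pair of atoms becomes bonded.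

As drawn, from left to right, this step is a [2+2] cycloreversion of a 4-alkylidene beta-lactone to two ketenes.

Two conventions apply from here on. The level is B3LYP-D3(BJ)/def2-SVP in the gas phase and the energies are given in electronic energy, unless something else is named; a barrier is counted from the minimum at the reactant end of the path. Bond orders are Wiberg bond orders in the IAO basis and charges are IAO charges.

The path is now followed from the reactant end, with the ring bonds C6-C5 and C8-O9 in view. Where does the transition state lie? The transition state comes at 50% of the stretch of the path in which the bonds change. In terms of the bond orders, the two breaking bonds have made 55% of their change in bond order at the transition state, on average: by that measure (under 40% early, over 60% late) it is central; where it lies on the way, in per cent of the stretch, is another measure. Attention goes to C6-C5 and C8-O9 at this saddle point: at 50% of the stretch of the path in which the bonds change the electronic energy at B3LYP-D3(BJ)/def2-SVP in the gas phase is 44.9 kcal/mol above the minimum at the reactant end of the path, with C6-C5 at 1.63 Å (bond order 0.75), C8-O9 at 2.38 Å (0.14). The calculation gives a barrier in electronic energy above the minimum at the reactant end of the path at B3LYP-D3(BJ)/def2-SVP in the gas phase that comes to 44.9 kcal/mol. Beside it stands a barrier in electronic energy above the minimum at the reactant end of the path at ωB97M-V/def2-TZVP//B3LYP-D3(BJ)/def2-SVP in the gas phase that comes to 45.8 kcal/mol.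

Do C8-O9 and C6-C5 change together, or one after the other? Along the path C8-O9 changes before C6-C5. C8-O9 reaches half of its change at 28% of the stretch of the path in which the bonds change, and C6-C5 reaches half of its change at 66% of that stretch. At the transition state, C6-C5 is less advanced than C8-O9. Along the path the bonds change in one stage.

Beyond the saddle point, attention stays on C6-C5 and C8-O9: at 98% of the stretch of the path in which the bonds change the electronic energy at B3LYP-D3(BJ)/def2-SVP in the gas phase is 34.6 kcal/mol above the minimum at the reactant end of the path, with C6-C5 at 2.51 Å (bond order 0.10), C8-O9 at 2.89 Å (0.02). The point at 98% of that stretch is not the path's end: its energy stands 10.1 kcal/mol above the minimum at the product end of the path. The step has a 24.5 kcal/mol reaction energy in electronic energy between the minima at the two ends of the path at B3LYP-D3(BJ)/def2-SVP in the gas phase.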